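In `FC(F)(F)[C:7]#[N+:2][S-:9].C1C[C:6](=[O:4])C1>>FC(F)(F)[C:7]1=[N:2][S:9][C:6]2(CCC2)[O:4]1`, a trifluoromethyl group sits on C7 and two ring methylene groups sit on C6. The step drawn here, read from left to right, is a 1,3-dipolar cycloaddition of a nitrile sulfide to a carbonyl group. The nitrile sulfide is a chain of three atoms, C7, N2 and S9. C7 is joined to N2 by a triple bond and carries the trifluoromethyl group as its one other substituent. N2 stands in the middle of the chain and bears a formal positive charge. S9, the terminal atom, bears a formal negative charge and is bonded to N2 alone. The carbonyl partner is cyclobutanone: C6 lies in a four-membered ring of carbon atoms, and O4 is bound to C6 by a double bond and to nothing else. The three ring carbons beyond C6 are all methylene groups, and C6 itself holds no hydrogen. The two ends of the chain bond to the two atoms of the carbonyl group: S9 to the carbonyl carbon C6, and C7 to the carbonyl oxygen O4. Thus S9-C6 forms and C7-O4 forms in the same step, and O4-C6 drops to a single bond. C7-N2 is a triple bond in the reactant and a double bond in the product. The link between nitrogen and sulfur is single on both sides of the arrow. The product is a neutral molecule with a new five-membered ring of C7, N2, S9, C6 and O4, in which C7 bears the trifluoromethyl group and C6 is the one atom shared with the four-membered ring. Electronic energies in the gas phase, barriers from the separated molecules; both levels on geometries from B3LYP-D3(BJ)/def2-SVP. This step's barrier is 4.7 kcal/mol at B3LYP-D3(BJ)/def2-SVP and 6.6 kcal/mol at ωB97M-V/def2-TZVP: it moves by +1.9 kcal/mol. For that change the class's median is +2.8 kcal/mol over 42 steps computed alike; eight of ten lie between +2.0 kcal/mol and +3.9 kcal/mol; this step lies under the lower end of that span. Add the class's median to a barrier at B3LYP-D3(BJ)/def2-SVP: in eight of ten or more of these steps the sum lay within 1.1 kcal/mol of the barrier at ωB97M-V/def2-TZVP; on a next step of the class allow for as much. For this step the sum is 7.5 kcal/mol and the barrier at ωB97M-V/def2-TZVP 6.6 kcal/mol: 0.9 kcal/mol apart, within the allowance; the allowance is the longer of the span's two sides, so a step beyond the span's nearer end can still lie within the allowance; with nothing added the two barriers lie 1.9 kcal/mol apart; this step is one of the 42 steps counted.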